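Notes on one step, starting from the drawing: `C[S@@:7](=O)[O:8][CH2:9][C:4](C(=O)C(F)(F)F)=[CH2:5]>>C[S@:7](=O)([CH2:5][C:4](C(=O)C(F)(F)F)=[CH2:9])=[O:8]`. S7 carries a methyl group, a doubly bonded oxygen and O8. O8 links S7 to the methylene C9, and C9 sits on C4. C4 carries a carbonyl with a trifluoromethyl group on it, and it is double-bonded to the methylene end C5.

As drawn, from left to right, this step is a [2,3] rearrangement of an allyl sulfinate to an allyl sulfone.

Reading across the arrow: C5-S7 forms and C9-O8 breaks. C4-C9 rises to a double bond, C5-C4 drops to a single bond, and O8-S7 gains double-bond character. So S7 ends up bonded to C5, with O8 as a doubly bonded oxygen. The methyl group stays on S7 and the trifluoromethyl carbonyl stays on C4.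

The saddle point and the minima on both sides were optimised at B3LYP-D3(BJ)/def2-SVP in the gas phase; every other level here is a single point on those structures. At the saddle point the reacting atoms S7, O8, C9, C4 and C5 form a ring of five atoms. How high is that saddle point above the reactant at each level? What reaction energy goes with each? And how far does each single point lie from the barrier of the optimising level?

Energies are given in electronic energy at B3LYP-D3(BJ)/def2-SVP in the gas phase, unless something else is named, and a barrier is counted from the reactant at its lowest located minimum. For the optimised structures themselves the calculation has a barrier of 30.3 kcal/mol in electronic energy above the reactant at its lowest located minimum at B3LYP-D3(BJ)/def2-SVP in the gas phase. Now the single points, taking the three in turn. The first comes out with a barrier of 28.9 kcal/mol in electronic energy above the reactant at its lowest located minimum at B3LYP/6-31G(d)//B3LYP-D3(BJ)/def2-SVP in the gas phase. The second has a barrier of 27.4 kcal/mol in electronic energy above the reactant at its lowest located minimum at M06-2X/def2-TZVP//B3LYP-D3(BJ)/def2-SVP in the gas phase. The third has a barrier of 19.2 kcal/mol in electronic energy above the reactant at its lowest located minimum at PBE0-D3(BJ)/def2-TZVP//B3LYP-D3(BJ)/def2-SVP in the gas phase.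

Now the reaction energies, in the same sequence. The optimised structures come with a 3.1 kcal/mol reaction energy in electronic energy between the separate, relaxed molecules of the two sides at B3LYP-D3(BJ)/def2-SVP in the gas phase. The first single point gives a -0.4 kcal/mol reaction energy in electronic energy between the separate, relaxed molecules of the two sides at B3LYP/6-31G(d)//B3LYP-D3(BJ)/def2-SVP in the gas phase. The second gives a -9.4 kcal/mol reaction energy in electronic energy between the separate, relaxed molecules of the two sides at M06-2X/def2-TZVP//B3LYP-D3(BJ)/def2-SVP in the gas phase. The third gives a -15.4 kcal/mol reaction energy in electronic energy between the separate, relaxed molecules of the two sides at PBE0-D3(BJ)/def2-TZVP//B3LYP-D3(BJ)/def2-SVP in the gas phase.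

Back to the barrier, for the shifts, taking the levels in the same sequence. For the first single point, set against B3LYP-D3(BJ)/def2-SVP, B3LYP/6-31G(d)//B3LYP-D3(BJ)/def2-SVP lowers the barrier, counted from the reactant at its lowest located minimum, by 1.4 kcal/mol, both in electronic energy in the gas phase. For the second, set against B3LYP-D3(BJ)/def2-SVP, M06-2X/def2-TZVP//B3LYP-D3(BJ)/def2-SVP lowers the barrier, counted from the reactant at its lowest located minimum, by 2.9 kcal/mol, both in electronic energy in the gas phase. And for the third, set against B3LYP-D3(BJ)/def2-SVP, PBE0-D3(BJ)/def2-TZVP//B3LYP-D3(BJ)/def2-SVP lowers the barrier, counted from the reactant at its lowest located minimum, by 11.1 kcal/mol, both in electronic energy in the gas phase.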